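The forecaster could see the drawn structures, the bonds that change, the method and the medium; it could see no computed energy, length or bond order. The reactant `[H]/N=[C:3](\[NH:4]C)[CH:7]1[O:2][CH2:6]1` carries a three-membered ring of C7, O2 and C6 on the carbon C3, which also bears the methyl-substituted nitrogen N4. The products are `C[NH:4][CH:7]=[C:3]=N` and `[O:2]=[CH2:6]`. Between these drawings C7-N4 forms, N4-C3 breaks, C7-C6 breaks and C7-O2 breaks, while C7-C3 rises to a double bond and C6-O2 rises to a double bond.

The forecaster reasoned that a ring fragmentation joined to a shift of the amino group from C3 to C7 should be costly in a single step. It thought that opening the ring and gaining a carbonyl group would help, but it expected the loss of conjugation around C3 and the making of a cumulated system to demand much energy. The forecaster therefore expected a very high barrier. It pictured a ring that should be largely open at the saddle point, with both ring bonds at C7 expected to be strongly stretched, the carbon-carbon one somewhat further than the carbon-oxygen one. The forecaster argued that much bond breaking should be needed for the new carbon-nitrogen bond to appear, so it expected a transition state resembling the products.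

The geometry comes next. The calculation gives 1.62 Å for C7-N4 and 1.52 Å for N4-C3 and 1.64 Å for C7-C6 and 2.32 Å for C7-O2 at the transition state. For what follows, charges are IAO charges and bond orders are Wiberg bond orders in the IAO basis, at B3LYP-D3(BJ)/def2-SVP on the data set's geometries. The two ring bonds at C7 differ in the calculation: the bond order of C7-O2 at the transition state, 0.15, is smaller than that of C7-C6, 0.77. On how far each has come: C7-O2 has made 85% of its change in bond order at the transition state, and C7-C6 has made 21% of its change in bond order. For the migrating nitrogen the calculation gives this: C7-N4 has made 70% of its change in bond order, and N4-C3 has made 36% of its change in bond order. The oxygen of the opened ring carries, in the calculation, -0.64 e on O2. Over the whole set, the four forming and breaking bonds have made 53% of their change in bond order on average, and the calculation gives a synchronicity of 0.69 at the transition state.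

For the energies a convention is needed: unless something else is named, an energy here is an electronic energy at B3LYP-D3/TZVP in the gas phase, and a barrier is counted from the reactant as the data set optimised it on its own. The energies are the RGD1 data set's own, at B3LYP-D3/TZVP; the set assigned the saddle point to this reaction with a trained classifier and reports no path followed from it at a DFT level; bond orders and charges are ours, at B3LYP-D3(BJ)/def2-SVP on the data set's geometries. The calculation gives a 75.5 kcal/mol barrier in electronic energy at B3LYP-D3/TZVP in the gas phase (above the reactant as the data set optimised it on its own). Between the two sides it gives a reaction energy of 29.2 kcal/mol in electronic energy at B3LYP-D3/TZVP in the gas phase (between the molecules of the two sides, each as the data set optimised it on its own). For the back reaction it gives a 46.3 kcal/mol reverse barrier in electronic energy at B3LYP-D3/TZVP in the gas phase (above the separate products, each as the data set optimised it on its own).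

The verdicts can now be given item by item. On the height of the barrier: the blind forecast of 68.0 kcal/mol for the barrier in electronic energy at B3LYP-D3/TZVP in the gas phase (above the reactant as the data set optimised it on its own) came out 7.5 kcal/mol too low. On the ring carbon-carbon bond: the blind forecast of 2.20 Å for C7-C6 at the transition state came out 0.56 Å too long. On the ring carbon-oxygen bond: the forecast of 2.00 Å for C7-O2 came out 0.32 Å too short. On the position of the saddle point: the blind forecast that the transition state would be late does not hold: the transition state is central.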